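`CC(C)/[CH:7]=[S+:3]/[O-:1].C[CH:5]=[CH2:2]>>CC(C)[C@H:7]1[S:3][O:1][CH2:2][C@@H:5]1C`

`CC(C)/[CH:7]=[S+:3]/[O-:1].c1csc([CH:5]=[CH2:2])n1>>CC(C)[C@H:7]1[S:3][O:1][CH2:2][C@@H:5]1c1nccs1`

The two reactions drawn here belong to one class: read from left to right, each is a 1,3-dipolar cycloaddition of a sulfine (a thiocarbonyl oxide) to an alkene.

The single change between the two structures is the group on C5: the methyl member has a methyl group there, and the thiazol-2-yl member has a thiazol-2-yl group, a five-membered ring of one sulfur, one nitrogen and three carbon atoms, bonded to C5 through the carbon between its sulfur and its nitrogen. C5 is an atom that gains a bond, and the varied group sits directly on it. The sulfine is common to both members: C7 carries an isopropyl group and a hydrogen and is double-bonded to S3, which carries a positive formal charge and is bonded to O1, which carries a negative one. In each alkene, C5 is double-bonded to the methylene carbon C2. Two bonds form in both reactions: C7-C5 and O1-C2. No bond is drawn as breaking; C7-S3 drops to a single bond, and C5-C2 drops to a single bond. Each product is a neutral five-membered ring running through C7, S3, O1, C2 and C5, with the isopropyl group on C7 and the varied group on the neighbouring C5.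

The two barriers have one kind of zero: the separated molecules; the numbers compared are electronic energies in the gas phase; the energies at both levels rest on the geometries optimised at B3LYP-D3(BJ)/def2-SVP; at 1.0 kcal/mol or less a gap counts as too close to call. The barriers at B3LYP-D3(BJ)/def2-SVP are 11.6 kcal/mol for the methyl member and 5.6 kcal/mol for the thiazol-2-yl member; between the two lies a gap of 6.0 kcal/mol, the thiazol-2-yl member being the lower. At ωB97M-V/def2-TZVP the barrier is 22.5 kcal/mol for the methyl member and 17.9 kcal/mol for the thiazol-2-yl member; the gap is 4.6 kcal/mol, and the lower barrier is the thiazol-2-yl member's. With the change of level the methyl member's barrier moves by +10.9 kcal/mol and the thiazol-2-yl member's by +12.3 kcal/mol: the gap (the thiazol-2-yl member's barrier less the methyl member's) goes from -6.0 kcal/mol to -4.6 kcal/mol and so moves by 1.4 kcal/mol. With 436 pairs of 356 reactions of this class counted, by size, the median move is 11.6 kcal/mol for a barrier and 0.7 kcal/mol for a gap, and eight gaps of ten move by 1.1 kcal/mol or less; 297 of the pairs have a gap that is called at B3LYP-D3(BJ)/def2-SVP: at ωB97M-V/def2-TZVP the order is kept in 249 of these, turned round in none and too close to call in 48; this pair is one of those counted. Where a further pair of the class comes in, the estimate of the gap at ωB97M-V/def2-TZVP is the gap at B3LYP-D3(BJ)/def2-SVP, to within 1.1 kcal/mol in eight cases of ten; a single barrier is another matter: its median move, 11.6 kcal/mol, is at least twice the gap's, 0.7 kcal/mol; these numbers leave aside how near either level comes to the truth. For this pair the gap's move is 1.4 kcal/mol: beyond the 1.1 kcal/mol of eight in ten; the pair's order holds: the thiazol-2-yl member has the lower barrier at B3LYP-D3(BJ)/def2-SVP and at ωB97M-V/def2-TZVP.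

How often such an estimate holds was counted on some computed cases of the class; for further cases it may hold less often.

The members are compared by their exo transition states, and the endo ones are left out.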